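`[CH:6]#[N+:2][NH-:1].COC[C:4](C)=[CH2:5]>>COC[C@@:4]1(C)[CH:6]=[N:2][NH:1][CH2:5]1`

`[CH:6]#[N+:2][NH-:1].CC[C:4](C)=[CH2:5]>>CC[C@:4]1(C)[CH:6]=[N:2][NH:1][CH2:5]1`

Taken from left to right as drawn, each of the two reactions is a 1,3-dipolar cycloaddition of a nitrile imine to an alkene.

One group separates the two reactions: the methoxymethyl member carries a methoxymethyl group on C4, and the ethyl member carries an ethyl group there. On the left-hand side of each stands the nitrile imine, with C6 triply bonded to N2, a positive charge on N2 and a negative charge on N1, beside a separate alkene with its double bond between C4 and the methylene end C5. On the right-hand side of each stands one molecule, a five-membered ring of C4, C5, N1, N2 and C6, with no formal charges. Two bonds are new there: C6-C4 and N1-C5. C6-N2 drops to a double bond, and C4-C5 drops to a single bond. The changed group sits directly on C4, an atom whose bonds change: on an alkene carbon on the left-hand side, on a ring carbon on the right-hand side.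

Lower means further towards the negative; at 1.0 kcal/mol or less apart, two reaction energies are too close to call; the structures of reactants and products were optimised once, at B3LYP-D3(BJ)/def2-SVP, and both levels use them; a reaction energy is, for both members, the difference between the separate, relaxed molecules of the two sides, left-hand side subtracted from right-hand side; only the level changes; the reaction energies stay electronic and in the gas phase.

The methoxymethyl member has a reaction energy of -62.6 kcal/mol at B3LYP-D3(BJ)/def2-SVP, the ethyl member one of -60.4 kcal/mol: the methoxymethyl member is lower in reaction energy by 2.2 kcal/mol.

At ωB97M-V/def2-TZVP the methoxymethyl member shows a reaction energy of -67.6 kcal/mol, the ethyl member one of -65.6 kcal/mol: the methoxymethyl member is lower in reaction energy by 2.0 kcal/mol.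

Run the ethyl member's reaction forwards and the methoxymethyl member's backwards, on paper: the energy of that exchange is the ethyl member's reaction energy less the methoxymethyl member's.

The step from B3LYP-D3(BJ)/def2-SVP to ωB97M-V/def2-TZVP changes the reaction energy of the methoxymethyl member by -5.0 kcal/mol and that of the ethyl member by -5.2 kcal/mol; that takes the difference from +2.2 kcal/mol to +2.0 kcal/mol: a change of 0.2 kcal/mol.

Within the class (178 counted pairs from 213 reactions), the median shift of a reaction energy is 5.2 kcal/mol in size, the median change of a difference 0.6 kcal/mol; eight in ten differences change by 1.0 kcal/mol or less; 123 pairs can be ranked at B3LYP-D3(BJ)/def2-SVP, and at ωB97M-V/def2-TZVP the ranking is unchanged in 103, reversed in 3 and lost, as too close, in 17; this pair is one of the pairs counted for the class.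

For one more pair from the class, estimate the difference at ωB97M-V/def2-TZVP by the one at B3LYP-D3(BJ)/def2-SVP; eight times out of ten the two lie within 1.0 kcal/mol; the ranking is kept in 103 of 123 ranked pairs; single reaction energies are shifted at least twice as much, 5.2 kcal/mol against 0.6 kcal/mol in the median; the accuracy of either level is not what these counts test.

This pair: a change of 0.2 kcal/mol in the difference, within the 1.0 kcal/mol that covers eight pairs in ten; and the methoxymethyl member keeps the lower reaction energy from B3LYP-D3(BJ)/def2-SVP to ωB97M-V/def2-TZVP.

How often such an estimate holds was counted on some computed cases of the class; for further cases it may hold less often.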